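`COC(=O)c1ccc([S@@:9](=O)[O:1][CH2:4][CH:8]=[CH2:5])cc1`

What stays the same in both reactions? Look at the chain of reacting atoms. An allyl group is tied through C4 to O1, O1 sits on the sulfur S9, and S9 also carries a second oxygen and an aromatic ring. Here is the one reaction, and you can follow the numbered atoms through it: `COC(=O)c1ccc([S@@:9](=O)[O:1][CH2:4][CH:8]=[CH2:5])cc1>>COC(=O)c1ccc([S@:9](=O)([CH2:5][CH:8]=[CH2:4])=[O:1])cc1`. Here is the other: `O=[S@@:9](c1ccccc1)[O:1][CH2:4][CH:8]=[CH2:5]>>O=[S@:9](c1ccccc1)([CH2:5][CH:8]=[CH2:4])=[O:1]`.

Read along the chain: S9, O1, C4, C8, C5. What has to happen? C5-S9 forms and C4-O1 breaks. C5-C8 drops to a single bond, C8-C4 rises to a double bond, and O1-S9 rises to a double bond. The allyl group has moved from oxygen to sulfur and is now attached through its other end. At the transition state these reacting atoms form a ring of five atoms.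

Now, what is changed? One group: the ring on S9. In one member it is a 4-(methoxycarbonyl)phenyl group, in the other a phenyl group. The varied group therefore sits directly on an atom that gains a bond, while the ester stands on the ring position opposite S9. That leaves you with two open questions. What does the ester do to the barrier? And what do you find at each transition state?

Take the barrier. What follows is electronic energy at ωB97M-V/def2-TZVP on geometries from B3LYP-D3(BJ)/def2-SVP in the gas phase wherever nothing else is named, with each barrier counted from the reactant at its lowest located minimum. In the calculation, going from the 4-(methoxycarbonyl)phenyl member to the phenyl member lowers the barrier in electronic energy above the reactant at its lowest located minimum at ωB97M-V/def2-TZVP//B3LYP-D3(BJ)/def2-SVP in the gas phase by 1.3 kcal/mol, from 36.2 kcal/mol to 34.9 kcal/mol.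

Now open up each transition state. Bond orders are Wiberg bond orders in the IAO basis and charges are IAO charges, at B3LYP-D3(BJ)/def2-SVP. The varied group stands on S9. The bond to ask about next is therefore C5-S9, and then C4-O1. Which of the two has come further in the 4-(methoxycarbonyl)phenyl member? At the transition state of the 4-(methoxycarbonyl)phenyl member, C4-O1 is further along than C5-S9. And with the phenyl group on S9? At the transition state of the phenyl member, C5-S9 is less advanced than C4-O1.

Where on the path do these saddle points stand? The transition state is central in both members. What about overall progress, the charges on the reacting atoms and the evenness of the bond changes? The two members are about the same in the mean share of their change in bond order that the two forming and breaking bonds have made, the charge on C5, the charge on C4, the charge on O1, the charge on S9 and the synchronicity, all at the transition state.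

Where does each step end? Sulfur now holds two oxygens and the allyl group, in `C=CCS(=O)(=O)c1ccc(C(=O)OC)cc1` and in `C=CCS(=O)(=O)c1ccccc1`. For that end point, the reaction energy in electronic energy between the separate, relaxed molecules of the two sides at ωB97M-V/def2-TZVP//B3LYP-D3(BJ)/def2-SVP in the gas phase for the 4-(methoxycarbonyl)phenyl member, -11.7 kcal/mol, is higher than that for the phenyl member, -13.6 kcal/mol.

Finally, put a second pair of barriers beside that first one and judge for yourself: the barrier in electronic energy above the reactant at its lowest located minimum at B3LYP-D3(BJ)/def2-SVP in the gas phase for the phenyl member, 33.5 kcal/mol, is lower than that for the 4-(methoxycarbonyl)phenyl member, 35.0 kcal/mol.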